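`[H]/N=[C:7](/[O:9][CH2:4][NH2:2])[C:3](=C)C`

Student: How high is the barrier of this fragmentation, and what does it come to when the level of theory is changed?

Tutor: Start with the ring of atoms in which the bonds change. At the saddle point the reacting atoms form a ring of five: H4, C4, O9, C7 and C3. Now read the reactant, `[H]/N=[C:7](/[O:9][CH2:4][NH2:2])[C:3](=C)C`. C4 is a methylene carbon that carries the amino nitrogen N2, the hydrogen H4 and the oxygen O9. O9 leads on to the imidate carbon C7, and C7 holds the alkenyl carbon C3. Go round the ring bond by bond. C4-H4 breaks and C3-H4 forms, so the hydrogen crosses from the methylene carbon to the alkenyl carbon. C7-C3 breaks, which sets the alkenyl group free with its new hydrogen as `C=CC`. C4-O9 breaks as well, and C7-O9 rises to a double bond, giving `N=C=O`. What remains of the aminomethyl end is `[CH-:4]=[NH2+:2]`, in which C4-N2 rises to a double bond and the drawn structure puts a negative formal charge on C4 and a positive one on N2. One molecule falls apart into separate fragments, all in the same step.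

Two things are open. How high is the climb to this five-membered saddle point? And what do the other levels give on the same structures? A convention is needed for that: energies are given in electronic energy at B3LYP-D3(BJ)/def2-SVP in the gas phase, unless something else is named, and a barrier is counted from the minimum at the reactant end of the path. The saddle point and the minima on both sides were optimised there, and every other level is a single point on those structures.

For the barriers, the calculation gives the following: keeping the structures of the saddle point and of the minima on both sides as B3LYP-D3(BJ)/def2-SVP gave them, the barrier in electronic energy above the minimum at the reactant end of the path in the gas phase is 86.5 kcal/mol at B3LYP-D3(BJ)/def2-SVP, 88.1 kcal/mol at B3LYP/def2-SVP and 92.8 kcal/mol at ωB97M-V/def2-TZVP.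

Next come the reaction energies, in the same order of levels. With the geometry's own level the calculation gives a reaction energy of 41.3 kcal/mol in electronic energy between the minima at the two ends of the path at B3LYP-D3(BJ)/def2-SVP in the gas phase. Leaving out the dispersion term, it gives a reaction energy of 39.0 kcal/mol in electronic energy between the minima at the two ends of the path at B3LYP/def2-SVP//B3LYP-D3(BJ)/def2-SVP in the gas phase. The third calculation gives a reaction energy of 43.9 kcal/mol in electronic energy between the minima at the two ends of the path at ωB97M-V/def2-TZVP//B3LYP-D3(BJ)/def2-SVP in the gas phase.

Now the shifts of the barrier against the geometry's own level. On the dispersion term, at B3LYP-D3(BJ)/def2-SVP, in electronic energy, the D3(BJ) dispersion term lowers the barrier, counted from the minimum at the reactant end of the path, by 1.7 kcal/mol. As for the third level, going from B3LYP-D3(BJ)/def2-SVP to ωB97M-V/def2-TZVP//B3LYP-D3(BJ)/def2-SVP, in electronic energy in the gas phase, raises the barrier, counted from the minimum at the reactant end of the path, by 6.4 kcal/mol.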